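Take the structures in `C[Si](C)(C)[N:2]=[N+:8]=[N-:1].CC/[CH:4]=[CH:5]/C=O>>CC[C@H:4]1[N:2]([Si](C)(C)C)[N:8]=[N:1][C@@H:5]1C=O`. The azide nitrogen N2 carries the trimethylsilyl group, while N8 and N1 carry no substituent. On the alkene, C4 bears the ethyl group and C5 bears the aldehyde group, whose carbonyl carbon is bonded directly to C5. N2 is to bond to C4 and N1 to C5, so the silyl group ends up on a ring nitrogen next to the carbon with the ethyl group. N2-C4 and N1-C5 form, C4-C5 drops to a single bond, N2-N8 drops to a single bond, and a five-membered ring closes from C4, N2, N8, N1 and C5.

As drawn, from left to right, this step is a 1,3-dipolar cycloaddition of an azide to an alkene.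

In the transition state the reacting atoms form a ring of five atoms, and the carbonyl group on C5 is s-cis. How high is that saddle point, in which kind of energy, and counted from where?

A convention comes first: unless the sentence names something else, read every energy as electronic energy at ωB97M-V/def2-TZVP on geometries from B3LYP-D3(BJ)/def2-SVP in the gas phase and every barrier as measured from the separated molecules. The calculation finds a barrier of 18.4 kcal/mol in electronic energy above the separated molecules at ωB97M-V/def2-TZVP//B3LYP-D3(BJ)/def2-SVP in the gas phase for this saddle point.

What does vibration add to the bare electronic energy? Zero-point energy is the vibrational energy that a molecule retains in its lowest vibrational state. Counting it, the same saddle point has a barrier of 19.6 kcal/mol in electronic energy with zero-point energy above the separated molecules at ωB97M-V/def2-TZVP//B3LYP-D3(BJ)/def2-SVP in the gas phase.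

What of enthalpy? The computed saddle point carries a barrier of 19.0 kcal/mol in enthalpy above the separated molecules at ωB97M-V/def2-TZVP//B3LYP-D3(BJ)/def2-SVP in the gas phase.

What does free energy make of it? The calculation arrives at a barrier of 33.4 kcal/mol in free energy (harmonic, 1 atm) above the separated molecules at ωB97M-V/def2-TZVP//B3LYP-D3(BJ)/def2-SVP in the gas phase.

How much hangs on the treatment of the low modes? With that treatment replaced, the saddle point stands at a barrier of 33.8 kcal/mol in free energy (low modes after Grimme, 1 atm) above the separated molecules at ωB97M-V/def2-TZVP//B3LYP-D3(BJ)/def2-SVP in the gas phase.

And the standard state? Moving it, the calculation yields a barrier of 31.9 kcal/mol in free energy (low modes after Grimme, 1 M) above the separated molecules at ωB97M-V/def2-TZVP//B3LYP-D3(BJ)/def2-SVP in the gas phase. The harmonic counterpart is a barrier of 31.5 kcal/mol in free energy (harmonic, 1 M) above the separated molecules at ωB97M-V/def2-TZVP//B3LYP-D3(BJ)/def2-SVP in the gas phase.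

From where is the count made? A second starting point gives a barrier of 22.6 kcal/mol in electronic energy above the complex of the two partners at ωB97M-V/def2-TZVP//B3LYP-D3(BJ)/def2-SVP in the gas phase. For free energy the same zero yields a barrier of 24.5 kcal/mol in free energy (low modes after Grimme, 1 M) above the complex of the two partners at ωB97M-V/def2-TZVP//B3LYP-D3(BJ)/def2-SVP in the gas phase.

How far apart do the two zeros lie? Counted from the complex of the two partners the barrier in electronic energy at B3LYP-D3(BJ)/def2-SVP in the gas phase is 7.6 kcal/mol higher than counted from the separated molecules. Keep basis-set superposition in mind: with a double-zeta basis, partners that sit close use each other's basis functions, so the complex and the saddle point both come out a few kcal/mol too low relative to the separated molecules.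

Where does the step lead? The step has a reaction energy that comes to -16.5 kcal/mol in electronic energy between the minima at the two ends of the path at ωB97M-V/def2-TZVP//B3LYP-D3(BJ)/def2-SVP in the gas phase. The path has a reaction energy that comes to -9.6 kcal/mol in electronic energy between the minima at the two ends of the path at B3LYP-D3(BJ)/def2-SVP in the gas phase.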